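Student: Looking only at `CC(C)=N` and `C=C=C(C)CO`, how high would you put the barrier for joining them, and what does the saddle point look like?

Tutor: Let me begin with what a forecaster thought on seeing only the drawn structures. The forecaster pictured the step as an ene-type reaction in one stroke, with the allene giving up a hydrogen and the imine taking it. The forecaster reasoned that turning a cumulated pair of double bonds into a conjugated diene should make the allene a willing partner. It reasoned that the hydroxyl group next to the migrating hydrogen should weaken that carbon-hydrogen bond and ease the shift. Against this, the forecaster argued that the imine carries no activating group and that its carbon, flanked by two methyl groups, would be awkward to approach. From these opposing points the forecaster expected a barrier that is demanding, though one that could be overcome. For the geometry, the forecaster expected the new carbon-carbon contact to be long at the saddle point, and it expected the hydrogen to sit between its two partners, somewhat further from nitrogen than in a finished amine. The forecaster thought that the release of energy should keep the transition state from being late, and it thought that two unactivated partners should keep it from being early, so its guess was central.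

Now read the structures yourself, with labels: `C[C:3](C)=[NH:2].C=[C:9]=[C:7](C)[CH2:4]O>>C=[C:9](/[C:7](C)=[CH:4]\O)[C:3](C)(C)[NH2:2]`. Between reactants and product, C3-C9 forms and N2-H4 forms, while C4-H4 breaks. C9-C7 drops to a single bond, C7-C4 rises to a double bond, and C3-N2 drops to a single bond. The six reacting atoms N2, C3, C9, C7, C4 and H4 make up a ring at the transition state, and the product side is one molecule, `C=C(/C(C)=C\O)C(C)(C)N`.

What does that ring look like in the calculation? The distances it gives are 2.55 Å for C3-C9 and 1.23 Å for N2-H4 and 1.48 Å for C4-H4 at the transition state. To say how far each bond has changed we need a convention: the charges are IAO charges and the bond orders are of Wiberg's kind, in the IAO basis, at B3LYP-D3(BJ)/def2-SVP on the data set's geometries. On the carbon-carbon contact and the hydrogen's new partner: the bond order of C3-C9 at the transition state, 0.22, is smaller than that of N2-H4, 0.54. The bond that gives up the hydrogen appears as C4-H4 with a bond order of 0.34 at the transition state. In shares of the whole change, C3-C9 has made 23% of its change in bond order, and N2-H4 has made 59% of its change in bond order, and C4-H4 has made 64% of its change in bond order. Over the three, on average the three forming and breaking bonds stand at 49% of their change in bond order, and the calculation assigns a synchronicity of 0.74 at the transition state. The three bonds that keep their atoms joined appear as C9-C7 with a bond order of 1.53 at the transition state, C7-C4 with a bond order of 1.27 and C3-N2 with a bond order of 1.49. The charges on the hydrogen and its acceptor are 0.21 e on H4 and -0.42 e on N2.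

Now the energies, and a word on how they are counted: barriers are counted from the separate reactants, each as the data set optimised it on its own; unless something else is named they are given in electronic energy, in the gas phase, at B3LYP-D3/TZVP. The RGD1 data set reports no path followed from this saddle point at a DFT level; it assigned the saddle point to this reaction with a trained classifier; the energies, at B3LYP-D3/TZVP, are the set's own, and the bond orders and charges are ours, at B3LYP-D3(BJ)/def2-SVP on the set's geometries. For the forward direction the calculation gives a barrier of 31.0 kcal/mol in electronic energy at B3LYP-D3/TZVP in the gas phase (above the separate reactants, each as the data set optimised it on its own). For the two sides it gives a reaction energy in electronic energy at B3LYP-D3/TZVP in the gas phase (between the molecules of the two sides, each as the data set optimised it on its own) that comes to -27.3 kcal/mol. The way back has a reverse barrier of 58.3 kcal/mol in electronic energy at B3LYP-D3/TZVP in the gas phase (above the product as the data set optimised it on its own).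

That leaves the verdicts, item by item. On the height of the barrier: the blind forecast of 30.0 kcal/mol for the barrier in electronic energy at B3LYP-D3/TZVP in the gas phase (above the separate reactants, each as the data set optimised it on its own) came out 1.0 kcal/mol too low, which counts as a hit. On the carbon-carbon distance: the blind forecast of 2.20 Å for C3-C9 at the transition state came out 0.35 Å too short. On the distance from nitrogen to the hydrogen: the forecast of 1.35 Å for N2-H4 came out 0.12 Å too long, which counts as a hit. On the place of the saddle point: the blind forecast that the transition state would be central holds: the saddle point is central.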